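`CO[C:9]1=[CH:7][CH:4]=[CH:1]C1.CC(=O)OC[CH:2]=[O:8]`

Start with what sits on the reacting atoms. A five-membered ring carries a methoxy group on C9, and a methylene links C9 to C1, so those two carbons are the ends of the diene. On the other partner, the aldehyde carbon C2 carries the acetoxymethyl group, and O8 is the aldehyde oxygen. The step as drawn is `CO[C:9]1=[CH:7][CH:4]=[CH:1]C1.CC(=O)OC[CH:2]=[O:8]>>CO[C@@:9]12C[C@@H:1]([CH:4]=[CH:7]1)[O:8][C@H:2]2COC(C)=O`. Reading across the arrow, C9-C2 forms and C1-O8 forms. C9-C7 drops to a single bond, C4-C1 drops to a single bond, and C2-O8 drops to a single bond. C7-C4 rises to a double bond.

The step drawn here, read from left to right, is a hetero-Diels-Alder reaction of a diene with a heterodienophile.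

How hard should this be? The forecaster reasoned that the ring would keep the diene ready at little cost. It reasoned that the methoxy group would make the diene push electrons toward the aldehyde. The acetoxymethyl group was thought to help the aldehyde accept them only slightly. An aldehyde was expected to react more slowly than an all-carbon partner. For the energy of the whole step, the forecaster judged that swapping two double bonds for two single bonds in a bicycle would pay, but that it would pay less than in an all-carbon cycloaddition.

Now to the calculation. Unless something else is named, barriers are counted from the separated molecules and given in electronic energy, in the gas phase, at ωB97M-V/def2-TZVP//B3LYP-D3(BJ)/def2-SVP. For this step the calculation finds a barrier of 19.6 kcal/mol in electronic energy above the separated molecules at ωB97M-V/def2-TZVP//B3LYP-D3(BJ)/def2-SVP in the gas phase. The blind forecast of 24.0 kcal/mol for the barrier in electronic energy above the separated molecules at ωB97M-V/def2-TZVP//B3LYP-D3(BJ)/def2-SVP in the gas phase came out 4.4 kcal/mol too high.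

Zero-point energy is the vibrational energy that a molecule keeps even at absolute zero. Including it, the step has a barrier of 21.8 kcal/mol in electronic energy with zero-point energy above the separated molecules at ωB97M-V/def2-TZVP//B3LYP-D3(BJ)/def2-SVP in the gas phase. Enthalpy comes next, with a barrier of 20.9 kcal/mol in enthalpy above the separated molecules at ωB97M-V/def2-TZVP//B3LYP-D3(BJ)/def2-SVP in the gas phase. Free energy brings a barrier of 36.2 kcal/mol in free energy (harmonic, 1 atm) above the separated molecules at ωB97M-V/def2-TZVP//B3LYP-D3(BJ)/def2-SVP in the gas phase. Another handling of the low modes gives a barrier of 36.4 kcal/mol in free energy (low modes after Grimme, 1 atm) above the separated molecules at ωB97M-V/def2-TZVP//B3LYP-D3(BJ)/def2-SVP in the gas phase. A change of standard state gives a barrier of 34.3 kcal/mol in free energy (harmonic, 1 M) above the separated molecules at ωB97M-V/def2-TZVP//B3LYP-D3(BJ)/def2-SVP in the gas phase. With both of these choices made, the figure is a barrier of 34.5 kcal/mol in free energy (low modes after Grimme, 1 M) above the separated molecules at ωB97M-V/def2-TZVP//B3LYP-D3(BJ)/def2-SVP in the gas phase.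

Every barrier so far starts from the separated molecules. The two partners also form a complex at the reactant end of the path, and that minimum is a starting point of its own. Counting from there, the same saddle point has a barrier of 22.3 kcal/mol in electronic energy above the complex of the two partners at ωB97M-V/def2-TZVP//B3LYP-D3(BJ)/def2-SVP in the gas phase. In free energy, this starting point yields a barrier of 25.8 kcal/mol in free energy (low modes after Grimme, 1 M) above the complex of the two partners at ωB97M-V/def2-TZVP//B3LYP-D3(BJ)/def2-SVP in the gas phase.

Last comes where the step leads. The path shows a reaction energy that comes to -2.5 kcal/mol in electronic energy between the minima at the two ends of the path at B3LYP-D3(BJ)/def2-SVP in the gas phase. The path also shows a reaction energy that comes to -7.6 kcal/mol in electronic energy between the minima at the two ends of the path at ωB97M-V/def2-TZVP//B3LYP-D3(BJ)/def2-SVP in the gas phase. The step shows a reaction energy that comes to -10.1 kcal/mol in electronic energy between the separate, relaxed molecules of the two sides at ωB97M-V/def2-TZVP//B3LYP-D3(BJ)/def2-SVP in the gas phase. The blind forecast of -13.0 kcal/mol for the reaction energy in electronic energy between the separate, relaxed molecules of the two sides at ωB97M-V/def2-TZVP//B3LYP-D3(BJ)/def2-SVP in the gas phase came out 2.9 kcal/mol too low.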